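Notes for later, beginning with what sits at the reacting atoms in the drawing: `O=[S:10]1(=O)[CH2:3][CH:6]=[CH:7][CH:9]=[C:8](C2OCCO2)[CH2:2]1>>O=[S:10]=O.C1COC([C:8](/[CH:9]=[CH:7]\[CH:6]=[CH2:3])=[CH2:2])O1`. As drawn, from left to right, this step is a cheletropic loss of sulfur dioxide from a 2,7-dihydrothiepine 1,1-dioxide to a hexa-1,3,5-triene whose middle double bond is cis along the chain. S10 is the ring sulfur of the reactant and carries two oxo oxygens. Its two ring neighbours, C2 and C3, are methylene carbons, each bearing two hydrogens. The seven-membered ring runs S10, C3, C6, C7, C9, C8, C2 and back to S10, with C6-C7 and C9-C8 drawn as its two double bonds. C8 stands next to C2 and bears the ring's one substituent, a five-membered ring with two oxygens, attached through the carbon between those oxygens. That carbon bears one hydrogen. C3-S10 and C2-S10 break. C6-C7 and C9-C8 each drop to a single bond, while C3-C6, C7-C9 and C8-C2 each rise to a double bond. C2 and C3 are now terminal methylene carbons of an open chain, and S10 leaves as sulfur dioxide, bearing its two oxygens and no carbon. The two barriers are taken from the reactant at its lowest located minimum; one level serves throughout, B3LYP-D3(BJ)/def2-SVP in the gas phase, for geometries and harmonic frequencies too; in this class one molecule passes through the saddle point. Zero-point energy is what a molecule's vibrations keep at absolute zero; a barrier takes in its change from starting point to saddle point. A correction of -2.7 kcal/mol leads from this step's barrier of 20.0 kcal/mol in electronic energy to 17.3 kcal/mol with zero-point energy. 109 of this class's steps give a median correction of -2.7 kcal/mol; their middle four fifths span -3.0 kcal/mol to -2.5 kcal/mol; the step told here lies inside that range. The rule to carry over: electronic barrier less 2.7 kcal/mol gives the barrier with zero-point energy, within 0.3 kcal/mol for at least four in five counted steps. Checked on this step itself: 17.3 kcal/mol from the rule, 17.3 kcal/mol from the calculation, a distance of 0.0 kcal/mol, inside the margin. This step's electronic barrier is better taken from ωB97M-V/def2-TZVP, which on the same geometries gives 36.9 kcal/mol.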